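`CO[B:9](OC)[C:1](C)(C)[C:5](C#N)=[O:8]`

Two bonds define this case: B9-O8 must form and B9-C1 must break, in the step `CO[B:9](OC)[C:1](C)(C)[C:5](C#N)=[O:8]>>CO[B:9](OC)[O:8][C:5](C#N)=[C:1](C)C`. On the left, B9 carries two methoxy groups and is bonded to C1, a carbon that also bears two methyl groups and the carbonyl carbon C5. C5 in turn carries the cyano group and is double-bonded to O8. Along the chain B9, C1, C5, O8, the two atoms that must meet stand three bonds apart. On the right, B9 still carries both methoxy groups, but its third bond runs to O8; C1 has lost boron and keeps its two methyl groups, and C5 keeps the cyano group. The drawing asks for a change in the backbone as well: C1-C5 rises to a double bond and C5-O8 drops to a single bond. Boron has three bonds on each side as drawn, and neither structure holds a ring.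

The step drawn here, read from left to right, is a 1,3-shift of boron from carbon to oxygen in an alpha-boryl ketone.

Two conventions apply to the path that comes next. Unless the sentence names something else, read every energy as electronic energy at B3LYP-D3(BJ)/def2-SVP in the gas phase and every barrier as measured from the minimum at the reactant end of the path. The bond orders are of Wiberg's kind, in the IAO basis.

The atoms to watch along the path are B9, O8 and C1, and the bonds to read are B9-O8 and B9-C1. What do these two bonds measure on the climb, and where does the energy stand? In the calculation, 24% of the way along the stretch of the path in which the bonds change, the electronic energy at B3LYP-D3(BJ)/def2-SVP in the gas phase lies 22.9 kcal/mol above the minimum at the reactant end of the path; B9-O8 measures 1.91 Å (bond order 0.29), B9-C1 measures 1.71 Å (0.75).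

Where does the transition state lie? 40% of the stretch of the path in which the bonds change lies before the transition state. How far have the bond changes come there? Judged by how far the bond changes have come at the transition state, 49% on average (under 40% early, over 60% late), the transition state is central; the per cent of the stretch says where it lies on the way, which is another measure. How high does the transition state stand above the reactant minimum? The calculation arrives at a barrier that comes to 29.2 kcal/mol above the minimum at the reactant end of the path, in electronic energy at B3LYP-D3(BJ)/def2-SVP in the gas phase. Beside it stands a barrier that comes to 29.6 kcal/mol above the minimum at the reactant end of the path, in electronic energy at ωB97M-V/def2-TZVP//B3LYP-D3(BJ)/def2-SVP in the gas phase. The path runs in one stage.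

Where do B9-O8 and B9-C1 stand once the transition state lies behind? Then, 49% of the way along the stretch of the path in which the bonds change, the electronic energy at B3LYP-D3(BJ)/def2-SVP in the gas phase lies 26.1 kcal/mol above the minimum at the reactant end of the path; B9-O8 measures 1.54 Å (bond order 0.72), B9-C1 measures 2.04 Å (0.31). From the point at 49% of that stretch the energy has 49.3 kcal/mol yet to fall to the minimum at the product end of the path. The step has a reaction energy of -23.2 kcal/mol between the minima at the two ends of the path, in electronic energy at B3LYP-D3(BJ)/def2-SVP in the gas phase.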